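Here is the step you have in front of you, as drawn: `C=[C:2]=[O:8].O=[C:5]=[CH:6]C(F)(F)F>>C=[C:2]1[O:8][C:5](=O)[C@@H:6]1C(F)(F)F`. As drawn, from left to right, this step is a [2+2] cycloaddition of two ketenes to a 4-alkylidene beta-lactone (the diketene type). Which bonds have to be made, and which have to give something up? C6-C2 forms and C5-O8 forms, and each new bond joins an atom of one molecule to an atom of the other. C6-C5 drops to a single bond, and C2-O8 drops to a single bond; neither pair of atoms comes apart. What are you starting from? On the left you have two ketenes: the parent ketene `C=[C:2]=[O:8]` and its trifluoromethyl-bearing partner `O=[C:5]=[CH:6]C(F)(F)F`. In the parent ketene, C2 is the middle carbon of the chain and O8 is its oxygen. In the partner, C5 is the middle carbon and C6 is the end carbon, which bears a hydrogen and the trifluoromethyl group. What do you get on the right? You get one molecule, `C=[C:2]1[O:8][C:5](=O)[C@@H:6]1C(F)(F)F`, with a four-membered ring made of C2, O8, C5 and C6. And what sits at those atoms in the product? C2 bears a methylene end outside the ring, C5 bears the carbonyl oxygen, and C6 is a stereocentre, drawn as one configuration. Geometries, harmonic frequencies and energies are all computed at B3LYP-D3(BJ)/def2-SVP in the gas phase; the class is one in which two molecules become one; each reaction energy is the difference between the separate, relaxed molecules of the two sides: what the product side has, less what the reactant side has; 298.15 K, every species an ideal gas at 1 atm. The correction of this step is +17.5 kcal/mol: its reaction energy is -26.4 kcal/mol in electronic energy and -8.9 kcal/mol in free energy. By itself the entropy term is +13.9 kcal/mol: of two molecules' translation and rotation only one molecule's is left in the product; the rest of the correction, +3.6 kcal/mol, is zero-point energy and thermal enthalpy. Class aside, over 22,021 computed steps in which two molecules become one, none larger than 28 non-hydrogen atoms, around a median of +18.1 kcal/mol, four in five of the corrections lie from +16.1 kcal/mol to +19.7 kcal/mol; for a step whose class is not counted, that gives: electronic reaction energy plus 18.1 kcal/mol, margin 2.0 kcal/mol. That margin comes from the classes counted, most of them cycloadditions, and does not hold for every class: many steps that join two molecules add only about 15 kcal/mol. Narrowed to this class (134 counted steps) the median correction is +17.4 kcal/mol and four in five fall between +16.9 kcal/mol and +18.1 kcal/mol; this step lies inside that range. To estimate the reaction energy in free energy of a further step of this class, add 17.4 kcal/mol to its electronic reaction energy and allow 0.7 kcal/mol, as far as that range reaches from the median; the two margins come from how far the corrections scatter; the error of the level itself is in neither. For this step the count of molecules alone leads to -8.3 kcal/mol, the calculation to -8.9 kcal/mol: a gap of 0.6 kcal/mol, inside the count's margin of 2.0 kcal/mol. With the class's median instead, -26.4 kcal/mol plus 17.4 kcal/mol makes -9.0 kcal/mol, 0.1 kcal/mol away from the computed -8.9 kcal/mol, inside the class's margin of 0.7 kcal/mol; on this step the class's rule is the closer of the two.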